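`c1csc([C:6]#[N+:7][O-:4])c1.c1coc([CH:3]=[CH2:8])c1`

Right, class, take the ring of atoms in which the bonds change: C3, C6, N7, O4 and C8, five atoms at the saddle point of this step. Here is the step as drawn: `c1csc([C:6]#[N+:7][O-:4])c1.c1coc([CH:3]=[CH2:8])c1>>c1coc([C@@H:3]2[C:6](c3cccs3)=[N:7][O:4][CH2:8]2)c1`. The step drawn here, read from left to right, is a 1,3-dipolar cycloaddition of a nitrile oxide to an alkene.

What can you read off the drawing? On the left, C6 carries a ring with sulfur in it and is joined to N7, and N7 is joined to O4. N7 bears the positive charge and O4 the negative one. The partner has a ring with oxygen in it on C3, and C3 is joined by a double bond to the methylene end, C8. Which bonds must form? C6-C3 forms and O4-C8 forms, so two new bonds close the product ring. C3-C8 drops to a single bond. C6-N7 is drawn triple on the left and double on the right.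

Where do the structures come from? The saddle point and the minima on both sides were optimised at B3LYP-D3(BJ)/def2-SVP, and every other level you meet today is a single point on those geometries. Two questions are open. How high is the barrier? And how far does that number differ from level to level? Energies are given in electronic energy at B3LYP-D3(BJ)/def2-SVP in the gas phase and a barrier is counted from the separated molecules, unless something else is named.

The step has to pass a 10.3 kcal/mol barrier above the separated molecules, in electronic energy at B3LYP-D3(BJ)/def2-SVP in the gas phase. Now the other levels, one after another. Change the basis set alone and you get a 12.8 kcal/mol barrier above the separated molecules, in electronic energy at B3LYP-D3(BJ)/def2-TZVP//B3LYP-D3(BJ)/def2-SVP in the gas phase. Take the next level and you get a 14.7 kcal/mol barrier above the separated molecules, in electronic energy at M06-2X/6-311+G(d,p)//B3LYP-D3(BJ)/def2-SVP in the gas phase. The last level in our set gives a 13.5 kcal/mol barrier above the separated molecules, in electronic energy at ωB97M-V/def2-TZVP//B3LYP-D3(BJ)/def2-SVP in the gas phase.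

Now the other end of the path. What does the step release? You start from a reaction energy that comes to -38.5 kcal/mol between the separate, relaxed molecules of the two sides, in electronic energy at B3LYP-D3(BJ)/def2-SVP in the gas phase. The next level gives a reaction energy that comes to -34.3 kcal/mol between the separate, relaxed molecules of the two sides, in electronic energy at B3LYP-D3(BJ)/def2-TZVP//B3LYP-D3(BJ)/def2-SVP in the gas phase. After that you have a reaction energy that comes to -45.2 kcal/mol between the separate, relaxed molecules of the two sides, in electronic energy at M06-2X/6-311+G(d,p)//B3LYP-D3(BJ)/def2-SVP in the gas phase. The last level gives a reaction energy that comes to -46.8 kcal/mol between the separate, relaxed molecules of the two sides, in electronic energy at ωB97M-V/def2-TZVP//B3LYP-D3(BJ)/def2-SVP in the gas phase.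

How far apart do the barriers stand, level by level? Take the change of basis set again: with B3LYP-D3(BJ)/def2-SVP as the reference, B3LYP-D3(BJ)/def2-TZVP//B3LYP-D3(BJ)/def2-SVP gives a barrier, counted from the separated molecules, that is 2.5 kcal/mol higher, in electronic energy in the gas phase. Next, with B3LYP-D3(BJ)/def2-SVP as the reference, M06-2X/6-311+G(d,p)//B3LYP-D3(BJ)/def2-SVP gives a barrier, counted from the separated molecules, that is 4.4 kcal/mol higher, in electronic energy in the gas phase. And for the last level, with B3LYP-D3(BJ)/def2-SVP as the reference, ωB97M-V/def2-TZVP//B3LYP-D3(BJ)/def2-SVP gives a barrier, counted from the separated molecules, that is 3.2 kcal/mol higher, in electronic energy in the gas phase.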